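In `C[S@@:8]([CH2:3][CH3:9])=[N:6]S(=O)(=O)C(F)(F)F>>[CH2:9]=[CH2:3].C[S:8][NH:6]S(=O)(=O)C(F)(F)F` sulfur S8 carries an ethyl group through C3, and N6, drawn doubly bonded to S8, carries a trifluoromethylsulfonyl group. C3 is the methylene end of that ethyl group; C9 is its terminal carbon, and H9 is one of the three hydrogens on C9. The step drawn here, read from left to right, is a syn elimination of a sulfilimine over five centres, the nitrogen taking the beta hydrogen, giving an alkene and a sulfenamide.

The left side is one molecule, `[CH3:9][CH2:3][S@:8](C)=[N:6]S(=O)(=O)C(F)(F)F`, and S8 is drawn there with a defined configuration. The right side is two molecules. One is ethene, `[CH2:9]=[CH2:3]`, built from C9, C3 and the four hydrogens left on them. The other is the sulfenamide `C[S:8][NH:6]S(=O)(=O)C(F)(F)F`, in which S8 has lost its configuration mark and the sulfur-nitrogen bond is drawn single.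

For anyone keeping track of atoms, the hydrogen H9 changes hands: H9-C9 breaks and H9-N6 forms, giving the new bond on the product side. C3-S8 also breaks, and this cuts the two-carbon unit away from sulfur. C9-C3 rises to a double bond. Beyond the bonds named, C3 and C9 carry hydrogens alone. The sulfonyl sulfur on N6 is a separate atom from S8, and its group has no labelled atom.

In this class one molecule becomes two; everything here is at B3LYP-D3(BJ)/def2-SVP in the gas phase, the geometries and harmonic frequencies too; both reaction energies are taken between the separate, relaxed molecules of the two sides, the reactant side's energy being taken off the product side's. In electronic energy the reaction energy is 5.2 kcal/mol, with zero-point energy 2.2 kcal/mol: this step's correction comes to -3.0 kcal/mol. Every vibration keeps some energy even at absolute zero, its zero-point energy; two molecules made from one have fewer vibrations together than the one had. Whatever the class, over 8,144 computed steps in which one molecule becomes two, the largest with 24 non-hydrogen atoms, around a median of -3.8 kcal/mol, four in five of the corrections lie from -5.0 kcal/mol to -2.4 kcal/mol; for any such step of a class not counted here: take 3.8 kcal/mol off its electronic reaction energy; margin 1.4 kcal/mol. Set apart as this class, 39 counted steps show a median correction of -2.9 kcal/mol, with -3.1 kcal/mol to -2.3 kcal/mol for four in five; this step's own correction lies inside that range. To estimate the reaction energy with zero-point energy of a further step of this class, take 2.9 kcal/mol off its electronic reaction energy and allow 0.6 kcal/mol, that range's farthest reach from its median; the two margins come from how far the corrections scatter; the error of the level itself is in neither. For this step the count of molecules alone leads to 1.4 kcal/mol, the calculation to 2.2 kcal/mol: a gap of 0.8 kcal/mol, inside the count's margin of 1.4 kcal/mol. With the class's median instead, 5.2 kcal/mol less 2.9 kcal/mol makes 2.3 kcal/mol, 0.1 kcal/mol away from the computed 2.2 kcal/mol, inside the class's margin of 0.6 kcal/mol; of the two the class's rule lands nearer.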